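What does this step do to its atoms, and what should I allow for on a next step like it?

Begin with the groups on the reacting atoms, in the reaction as drawn: `Fc1ccccc1/[C:5]([CH3:8])=[CH:6]/[CH:9]=[O:7]>>Fc1ccccc1[C:5](=[CH2:8])/[CH:6]=[CH:9]\[OH:7]`. The step drawn here, read from left to right, is a [1,5] sigmatropic shift of hydrogen from a methyl group, cis to the carbonyl group, to the oxygen of an enone or enal, giving a dienol.

The reactant is an enal. C5 carries the methyl carbon C8, a phenyl ring whose fluorine stands ortho to C5, and a double bond to C6. C6 bears one hydrogen and is joined to C9, the aldehyde carbon, which bears one hydrogen and a double bond to O7. H8 is one of the three hydrogens on C8, and O7 has no hydrogen. C8 and O7 are the two ends of the chain C8, C5, C6, C9, O7.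

The H8-C8 bond breaks and the H8-O7 bond forms. Along the chain, C8-C5 rises to a double bond, C5-C6 drops to a single bond, C6-C9 rises to a double bond, and C9-O7 drops to a single bond. In the dienol, O7 bears the former H8 as a hydroxyl group and C8 is a methylene end.

Electronic energies in the gas phase, barriers from the reactant at its lowest located minimum; both levels on geometries from B3LYP-D3(BJ)/def2-SVP. +1.0 kcal/mol: by so much this step's barrier moves from B3LYP-D3(BJ)/def2-SVP, 26.9 kcal/mol, to B3LYP-D3(BJ)/def2-TZVP, 27.9 kcal/mol. Eight of ten of the 225 steps of its class computed alike show a move between +0.7 kcal/mol and +1.7 kcal/mol, with a median of +1.1 kcal/mol: this step lies inside that span. The barrier at B3LYP-D3(BJ)/def2-TZVP of a next step computed alike is estimated by its barrier at B3LYP-D3(BJ)/def2-SVP with the class's median added, give or take 0.6 kcal/mol: eight of ten or more of the counted steps lay inside. Left as it stands, this step's 26.9 kcal/mol at B3LYP-D3(BJ)/def2-SVP lies 1.0 kcal/mol from its barrier at B3LYP-D3(BJ)/def2-TZVP; adding the median gives 28.0 kcal/mol and leaves 0.1 kcal/mol: within the allowance. This step belongs to the 225 steps counted.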